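What does it take for the silyl group in this amide to move from nitrogen to oxygen?

Good question, and the way to answer it is to start from the structure and walk along the path one point at a time. Begin at the reactant end of the path, with `CCC[C:9](=[O:5])[N:3](C)[Si:8](C)(C)C`. Read it atom by atom. C9 is the carbonyl carbon: it has a double bond to O5, a single bond to N3, and a propyl chain. N3 has three neighbours: C9, a methyl group and Si8. Si8 in turn has N3 and three methyl groups of its own. O5 has C9 as its one neighbour, and there is no bond between O5 and Si8. No atom carries a formal charge.

Now the other side. The reaction runs to `CCC/[C:9]([O:5][Si:8](C)(C)C)=[N:3]\C`. Compare the two drawings bond by bond. The propyl chain is still on C9, the methyl group is still on N3, and the three methyl groups are still on Si8. The same atoms are present on both sides, in a new arrangement. Si8 is now bonded to O5, so Si8-O5 forms and Si8-N3 breaks. In the backbone, N3-C9 rises to a double bond and C9-O5 drops to a single bond. That makes four bonds to follow, all of them among the atoms Si8, N3, C9 and O5.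

The step drawn here, read from left to right, is a 1,3-shift of a silyl group from nitrogen to oxygen.

Four questions are open. Where on the path does the transition state lie? How high is the climb to it? Where does each silicon bond reach the midpoint of its change? In how many stages do the bonds change?

Two conventions come in here, ahead of any number. For the energies, unless something else is named, an energy here is an electronic energy at B3LYP-D3(BJ)/def2-SVP in the gas phase, and a barrier is counted from the minimum at the reactant end of the path. For the bonds, the charges are IAO charges and the bond orders are of Wiberg's kind, in the IAO basis.

Now go up the path and keep your eye on Si8, with its two distances: the one to O5 and the one to N3.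

25% into the stretch of the path in which the bonds change, the electronic energy at B3LYP-D3(BJ)/def2-SVP in the gas phase stands at 14.7 kcal/mol above the minimum at the reactant end of the path; Si8-O5 is 2.23 Å long (bond order 0.22), Si8-N3 is 1.91 Å long (0.62).

Next, look for the top of the climb. The transition state lies at 45% of the stretch of the path in which the bonds change. Judged by how far the bond changes have come, the transition state is central. How high is that point? The calculation gives a barrier of 17.8 kcal/mol in electronic energy above the minimum at the reactant end of the path at B3LYP-D3(BJ)/def2-SVP in the gas phase. Beside it stands a barrier of 15.5 kcal/mol in electronic energy above the minimum at the reactant end of the path at ωB97M-V/def2-TZVP//B3LYP-D3(BJ)/def2-SVP in the gas phase.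

Step past the transition state and read the two distances at Si8 again.

49% into the stretch of the path in which the bonds change, the electronic energy at B3LYP-D3(BJ)/def2-SVP in the gas phase stands at 17.7 kcal/mol above the minimum at the reactant end of the path; Si8-O5 is 1.94 Å long (bond order 0.45), Si8-N3 is 2.09 Å long (0.41). The point at 49% of that stretch is not the path's end: its energy stands 13.5 kcal/mol above the minimum at the product end of the path. The calculation has a reaction energy in electronic energy between the minima at the two ends of the path at B3LYP-D3(BJ)/def2-SVP in the gas phase that comes to 4.2 kcal/mol.

Where does each silicon bond reach the midpoint of its change? Si8-O5 reaches half of its change at 40% of the stretch of the path in which the bonds change. Si8-N3 reaches half of its change at 51% of that stretch.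

And in how many stages do the bonds change? Along the path the bonds change in one stage.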